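What the forecaster could see was the pair of drawn structures, the list of bonds that change, and the level and medium of the calculation; what it could not see was any number that the calculation produced. The reactant `[OH:7][C@H:2]1C[C@H:1]2[CH2:3][C@H:8]21` is a bicyclic alcohol in which a three-membered ring made of C1, C3 and C8 is fused to a four-membered ring that carries the hydroxyl group on C2. The product side holds `[CH:3]1=[CH:1]C[CH:2]=[CH:8]1` and `[OH2:7]`. Four bonds are made or lost between the two drawings. O7-H3 forms. C3-H3 breaks, C1-C8 breaks and O7-C2 breaks. In the drawn product C1-C3 rises to a double bond, and C2-C8 rises to a double bond. The reacting atoms H3, C3, C1, C8, C2 and O7 make up a ring of six atoms at the transition state.

The forecaster reasoned that cleaving a carbon-oxygen bond at a saturated carbon should be costly, and that the loss of a carbon-hydrogen bond would add to the cost. It reasoned that the opening of the three-membered ring and the formation of a conjugated diene would work against that cost. The forecaster thought that the fused skeleton would hold the hydroxyl group close to H3. The barrier was expected to lie somewhat below that of a plain dehydration of an alcohol. For the geometry, the forecaster pictured C1-C8 as stretched but still held, since it thought that the electrons of this bond would only be beginning to move into the new double bond. The forecaster expected H3 to sit roughly between C3 and O7. The forecaster argued that bond making and bond breaking should balance in a cyclic process of this kind, and that the gain from ring opening would be offset by the strength of the bonds cleaved. It therefore guessed a central transition state.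

The geometry of the saddle point comes before the energies. For the hydrogen that changes partners, the calculation gives an O7-H3 distance of 1.10 Å at the transition state and a C3-H3 distance of 1.64 Å. These stand beside a C3-H3 distance of 1.10 Å in the reactant as the data set optimised it and an O7-H3 distance of 0.97 Å in the products as the data set optimised them together. For the ring bond the calculation gives a C1-C8 distance of 1.54 Å in the reactant as the data set optimised it and a C1-C8 distance of 1.62 Å at the transition state. The carbon-oxygen bond shows an O7-C2 distance of 1.41 Å in the reactant as the data set optimised it and an O7-C2 distance of 2.23 Å at the transition state.

Distances alone do not say what share of its change each bond has made, and for that a convention is needed: bond orders are Wiberg bond orders in the IAO basis and charges are IAO charges, at B3LYP-D3(BJ)/def2-SVP on the data set's geometries. On the hydrogen transfer the calculation finds that O7-H3 has made 69% of its change in bond order at the transition state, and C3-H3 has made 69% of its change in bond order. On the two heavy-atom bonds it finds that O7-C2 has made 75% of its change in bond order, and C1-C8 has made 22% of its change in bond order. In the one picture of the saddle point, at the transition state, C1-C8 is less advanced than O7-C2, and the bond order of C1-C8 at the transition state, 0.74, is larger than that of O7-C2, 0.25. For the two remaining carbon-carbon bonds of the six-atom ring the calculation gives a bond order of 1.15 for C1-C3 at the transition state and a bond order of 1.40 for C2-C8. The calculation also gives a synchronicity of 0.79 at the transition state, and on average the four forming and breaking bonds stand at 59% of their change in bond order at the transition state. The charges at the transferring hydrogen are H3 with a charge of 0.11 e in the reactant as the data set optimised it and H3 with a charge of 0.28 e at the transition state.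

For the energies, the level is B97-D3/def2-mSVP in the gas phase and the energies are given in electronic energy with zero-point energy, unless something else is named; a barrier is counted from the reactant as the data set optimised it. The energies at B97-D3/def2-mSVP are those of the data set of Grambow, Pattanaik and Green; the set checked that the motion of the imaginary mode fits the bonds that change and reports no path followed down from the saddle point; bond orders, charges and any energy named at B3LYP-D3(BJ)/def2-SVP are ours, on the data set's geometries. The calculation gives a barrier of 71.9 kcal/mol in electronic energy with zero-point energy at B97-D3/def2-mSVP in the gas phase (above the reactant as the data set optimised it). Between the two sides it gives a reaction energy of -19.9 kcal/mol in electronic energy with zero-point energy at B97-D3/def2-mSVP in the gas phase (between the two sides as the data set optimised them). For the back reaction it gives a 91.8 kcal/mol reverse barrier in electronic energy with zero-point energy at B97-D3/def2-mSVP in the gas phase (above the products as the data set optimised them together, as one complex).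

The verdicts can now be taken item by item. On the height of the barrier, the blind forecast of 45.0 kcal/mol for the barrier in electronic energy with zero-point energy at B97-D3/def2-mSVP in the gas phase (above the reactant as the data set optimised it) came out 26.9 kcal/mol too low. On the forming bond to hydrogen, the blind forecast of 1.30 Å for O7-H3 at the transition state came out 0.20 Å too long. On the bond of the three-membered ring, the forecast of 2.00 Å for C1-C8 came out 0.38 Å too long. On the position of the saddle point, the blind forecast that the transition state would be central holds: this is a central transition state.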